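At the reactant end of the path every bond still stands as drawn on the left of this equation: `[BH3-:9][NH3+:6].C[C@@H](c1ccccc1F)[CH:3]=[O:1]>>[BH2:9][NH2:6].C[C@@H](c1ccccc1F)[CH2:3][OH:1]`. As drawn, from left to right, this step is a transfer of two hydrogens from an amine borane to a carbonyl group.

Here is what I read off the drawing. One partner has just two heavy atoms, B9 and N6, joined to each other. B9 carries three hydrogens and a formal negative charge, and N6 carries three hydrogens and a formal positive charge. H9 is one of those on B9, H6 one of those on N6. The other partner has C3 double-bonded to O1, with one hydrogen on C3. Next to C3 stands a carbon with a methyl group and a benzene ring, and that ring has a fluorine beside the point of attachment.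

Four drawn changes matter to anyone planning this step. H6-O1 forms and H9-C3 forms; H6-N6 breaks and B9-H9 breaks. C3-O1 drops to a single bond. So H9 goes from boron to carbon and H6 goes from nitrogen to oxygen, and an alcohol stands on the right. B9 and N6 are left with two hydrogens each.

The ground rules come now: the level is B3LYP-D3(BJ)/def2-SVP in the gas phase and the energies are given in electronic energy, unless something else is named; a barrier is counted from the complex of the two partners. By bond order is meant the Wiberg bond order in the IAO basis, by charge the IAO charge.

Take H6 on N6 and H9 on B9, and watch their distances to O1 and C3. 26% into the stretch of the path in which the bonds change, the electronic energy at B3LYP-D3(BJ)/def2-SVP in the gas phase stands at 7.4 kcal/mol above the complex of the two partners; H6-O1 is 1.58 Å long (bond order 0.14), H9-C3 is 1.68 Å long (0.18), H6-N6 is 1.06 Å long (0.75), B9-H9 is 1.26 Å long (0.76).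

Now the top of the climb. Where on the path does the transition state lie? The transition state comes at 42% of the stretch of the path in which the bonds change. Judged by how far the bond changes have come at the transition state, 35% on average (under 40% early, over 60% late), the transition state is early; the per cent of the stretch says where it lies on the way, which is another measure. How high does it stand? The calculation puts it at a 9.1 kcal/mol barrier in electronic energy above the complex of the two partners at B3LYP-D3(BJ)/def2-SVP in the gas phase. Beside that number stands a 12.7 kcal/mol barrier in electronic energy above the complex of the two partners at ωB97M-V/def2-TZVP//B3LYP-D3(BJ)/def2-SVP in the gas phase.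

Next the pair of bonds at H6. Do H6-O1 and H6-N6 change together or one after the other? Along the path H6-O1 and H6-N6 change together. H6-O1 reaches half of its change at 49% of the stretch of the path in which the bonds change, and H6-N6 reaches half of its change at 50% of that stretch. And how do B9-H9 and H9-C3 stand at the transition state? B9-H9 and H9-C3 are about equally far along at the transition state. For the whole step, along the path the bonds change in one stage.

Turn to H6 and O1, H9 and C3 once more. 98% into the stretch of the path in which the bonds change, the electronic energy at B3LYP-D3(BJ)/def2-SVP in the gas phase stands at 13.2 kcal/mol below the complex of the two partners; H6-O1 is 0.97 Å long (bond order 0.80), H9-C3 is 1.11 Å long (0.89), H6-N6 is 1.89 Å long (0.08), B9-H9 is 1.99 Å long (0.06). At 98% of that stretch the path is not yet at its end: the energy there lies 6.2 kcal/mol above the minimum at the product end of the path. The calculation gives a reaction energy of -19.4 kcal/mol in electronic energy between the minima at the two ends of the path at B3LYP-D3(BJ)/def2-SVP in the gas phase.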